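On the left of `CC(=O)[N-:9]/[N+:2](C)=[N:8]/C.C[C:5]([N+](=O)[O-])=[CH2:1]>>CC(=O)[N:9]1[N:2](C)[N:8](C)[CH2:1][C@@:5]1(C)[N+](=O)[O-]`, N9 bears an acetyl group and a formal negative charge. N2 bears a methyl group and a formal positive charge, and N8 bears a methyl group as well. On the alkene, C5 bears a methyl group and the nitro group, while C1 is a methylene end.

The step drawn here, read from left to right, is a 1,3-dipolar cycloaddition of an azimine to an alkene.

Which bonds change? N8-C1 and N9-C5 form, and a ring of five atoms closes in the product. C1-C5 drops to a single bond, and so does N8-N2.

What might one expect of the energies? The forecaster reasoned that the dipole would be electron-rich and the alkene electron-poor. It reasoned that the main interaction would run from the filled orbital of the dipole into the empty orbital of the alkene, and that this pairing would make the approach easy. The forecaster judged azimines to be reactive dipoles of high energy. The forecaster argued that two new sigma bonds should pay for the lost carbon-carbon pi bond and the delocalised pi system of the dipole. The high energy of the azimine was expected to add to the driving force. Weak nitrogen-nitrogen bonds in the ring and lost amide-type conjugation at N9 were expected to count against it, though the forecaster was mistaken about that loss, as N9 keeps its acetyl group and is an amide nitrogen in the product.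

How high is the barrier, then? What follows is electronic energy at ωB97M-V/def2-TZVP on geometries from B3LYP-D3(BJ)/def2-SVP in the gas phase wherever nothing else is named, with each barrier counted from the separated molecules. The transition state computed for this step is the exo one. The saddle point carries a barrier of 12.0 kcal/mol in electronic energy above the separated molecules at ωB97M-V/def2-TZVP//B3LYP-D3(BJ)/def2-SVP in the gas phase. The blind forecast of 11.0 kcal/mol for the barrier in electronic energy above the separated molecules at ωB97M-V/def2-TZVP//B3LYP-D3(BJ)/def2-SVP in the gas phase lies 1.0 kcal/mol under the calculated value and counts as a hit.

What if the count starts at the complex of the two partners? The same saddle point then carries a barrier of 21.4 kcal/mol in electronic energy above the complex of the two partners at ωB97M-V/def2-TZVP//B3LYP-D3(BJ)/def2-SVP in the gas phase.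

How far apart do the two starting points lie? Counted from the complex of the two partners the barrier in electronic energy at B3LYP-D3(BJ)/def2-SVP in the gas phase is 13.4 kcal/mol higher than counted from the separated molecules. The depth of the complex is no sharp number here: in a double-zeta basis close partners borrow each other's basis functions, and that lowers both the complex and the transition state by a few kcal/mol against the separated molecules.

What do other levels make of the same geometries? With the saddle point and the minima on both sides kept as optimised at B3LYP-D3(BJ)/def2-SVP, the barrier in electronic energy above the separated molecules in the gas phase comes to 2.5 kcal/mol at B3LYP-D3(BJ)/def2-SVP, 13.5 kcal/mol at B3LYP/6-31G(d), 12.0 kcal/mol at M06-2X/def2-TZVP, 9.2 kcal/mol at ωB97X-D/6-311+G(d,p) and 12.0 kcal/mol at ωB97M-V/def2-TZVP. Each shift below starts from the first of these values. To begin with, in electronic energy in the gas phase, the change from B3LYP-D3(BJ)/def2-SVP to B3LYP/6-31G(d)//B3LYP-D3(BJ)/def2-SVP raises the barrier, counted from the separated molecules, by 11.0 kcal/mol. Next, in electronic energy in the gas phase, the change from B3LYP-D3(BJ)/def2-SVP to M06-2X/def2-TZVP//B3LYP-D3(BJ)/def2-SVP raises the barrier, counted from the separated molecules, by 9.5 kcal/mol. Then, in electronic energy in the gas phase, the change from B3LYP-D3(BJ)/def2-SVP to ωB97X-D/6-311+G(d,p)//B3LYP-D3(BJ)/def2-SVP raises the barrier, counted from the separated molecules, by 6.7 kcal/mol.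

Does a surrounding medium shift the climb? Going from the gas phase to a conductor-like polarizable continuum model of acetonitrile at B3LYP-D3(BJ)/def2-SVP, in electronic energy, raises the barrier, counted from the separated molecules, by 1.1 kcal/mol, while going from the gas phase to the SMD (solvation model based on density) continuum model of acetonitrile at B3LYP-D3(BJ)/def2-SVP, in electronic energy, moves the barrier, counted from the separated molecules, by 0.3 kcal/mol, which counts as about the same. Going from the gas phase to a conductor-like polarizable continuum model of toluene at B3LYP-D3(BJ)/def2-SVP, in electronic energy, moves the barrier, counted from the separated molecules, by 0.9 kcal/mol, which counts as about the same, and going from the gas phase to the SMD (solvation model based on density) continuum model of toluene at B3LYP-D3(BJ)/def2-SVP, in electronic energy, moves the barrier, counted from the separated molecules, by 0.3 kcal/mol, which counts as about the same.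

Where does the step lead? The path shows a reaction energy of -29.6 kcal/mol in electronic energy between the minima at the two ends of the path at ωB97M-V/def2-TZVP//B3LYP-D3(BJ)/def2-SVP in the gas phase. A second reading gives a reaction energy of -23.5 kcal/mol in electronic energy between the minima at the two ends of the path at B3LYP-D3(BJ)/def2-SVP in the gas phase. The separate molecules show a reaction energy of -50.2 kcal/mol in electronic energy between the separate, relaxed molecules of the two sides at ωB97M-V/def2-TZVP//B3LYP-D3(BJ)/def2-SVP in the gas phase. The blind forecast of -35.0 kcal/mol for the reaction energy in electronic energy between the separate, relaxed molecules of the two sides at ωB97M-V/def2-TZVP//B3LYP-D3(BJ)/def2-SVP in the gas phase lies 15.2 kcal/mol over the calculated value.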